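A forecaster working on this case saw only the two drawn molecules, the list of bonds that change, and the kind of energy that was asked for; no length, no energy and no charge from the calculation was available to it. What the drawings show is this: partner A is `C=C[C:8](=[N+:2]=[N-:7])C(=O)OC`, which bears N2, N7 and C8, and partner B is `N#C[C:6]#[C:9]C#N`, which bears C6 and C9. In partner A the carbon C8 carries a vinyl group and a methyl ester group and is joined to N2, which is joined in turn to the terminal nitrogen N7. In partner B the two carbons of the triple bond, C6 and C9, each carry a cyano group. The product `C=C[C@:8]1(C(=O)OC)[N:2]=[N:7][C:9](C#N)=[C:6]1C#N` is a five-membered ring in which C8 has four substituents. C8-C6 forms and N7-C9 forms, and the whole change reads `C=C[C:8](C(=O)OC)=[N+:2]=[N-:7].N#C[C:6]#[C:9]C#N>>C=C[C@:8]1(C(=O)OC)[N:2]=[N:7][C:9](C#N)=[C:6]1C#N`.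

From these structures the forecaster reasoned that C8 would remain the nucleophilic end of partner A. It reasoned that the vinyl group should support this, while the ester group should work against it. The forecaster judged the alkyne with its two cyano groups to be strongly electrophilic. It therefore expected the contact between C8 and an alkyne carbon to be the leading interaction, and it expected the carbon-carbon distance at the saddle point to be the shorter of the two. The forecaster thought that the difference between the two distances should stay moderate, since the alkyne is linear and symmetric. As to the height of the barrier, the forecaster argued that the electronic complementarity of the partners and the thin shape of the alkyne should keep it low. A low barrier followed by an energy-releasing ring closure should, in the forecaster's view, put the saddle point near the reactant side, with both new bonds still long.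

The calculation locates one saddle point in which the reacting atoms form a ring of five atoms, with the ester carbonyl group s-trans to the reacting C8-N2 double bond, and the path has a single stage. Its character as a saddle point is carried by a single imaginary frequency of 394i cm-1. The geometry comes next. The optimised structure has C8-C6 measuring 2.20 Å at the transition state, and the forecast of 2.25 Å for C8-C6 is 0.05 Å longer than the calculated value and counts as a hit. The other new contact appears as N7-C9 measuring 2.20 Å. For this nitrogen-carbon distance, the forecast of 2.55 Å for N7-C9 is 0.35 Å longer than the calculated value.

How far the bonding has come at this geometry is a separate question, and it needs a convention: the bond orders are of Wiberg's kind, in the IAO basis and the charges are IAO charges, at B3LYP-D3(BJ)/def2-SVP. By that count, C8-C6 has made 32% of its change in bond order at the transition state, and N7-C9 has made 27% of its change in bond order. The comparison of the two is that the bond order of C8-C6 at the transition state, 0.31, and that of N7-C9, 0.29, are about the same. The mean of the two is also available: on average the two forming bonds stand at 30% of their change in bond order at the transition state. The blind forecast that the transition state would be early holds: the transition state is early.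

The flow of charge between the molecules can be followed in the same scheme. At the saddle point, partner A has given up 0.24 e of charge at the transition state. The orbital energies of the separate molecules go with this direction, because the gap from the HOMO of partner B to the LUMO of partner A at B3LYP-D3(BJ)/def2-SVP, 7.0 eV, is larger than the gap from the HOMO of partner A to the LUMO of partner B at B3LYP-D3(BJ)/def2-SVP, 2.8 eV.

For the energies, energies are given in electronic energy at ωB97M-V/def2-TZVP//B3LYP-D3(BJ)/def2-SVP in the gas phase, unless something else is named, and a barrier is counted from the separated molecules. The ring closure itself comes with a reaction energy of -42.9 kcal/mol in electronic energy between the separate, relaxed molecules of the two sides at ωB97M-V/def2-TZVP//B3LYP-D3(BJ)/def2-SVP in the gas phase. The climb to the saddle point can be split into what it costs to deform each molecule and what the deformed molecules get back from each other. On the side of the cost, the electronic distortion energy of partner A at B3LYP-D3(BJ)/def2-SVP in the gas phase, 18.8 kcal/mol, is larger than that of partner B, 15.3 kcal/mol. Against this stands an electronic interaction energy of -22.1 kcal/mol between the two distorted partners at the transition state at B3LYP-D3(BJ)/def2-SVP in the gas phase. The climb itself is obtained as a barrier in electronic energy above the separated molecules at ωB97M-V/def2-TZVP//B3LYP-D3(BJ)/def2-SVP in the gas phase that comes to 14.3 kcal/mol. On this last item, the blind forecast of 11.0 kcal/mol for the barrier in electronic energy above the separated molecules at ωB97M-V/def2-TZVP//B3LYP-D3(BJ)/def2-SVP in the gas phase lies 3.3 kcal/mol under the calculated value.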